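`C[C:1](C)=[N+:6](C1CC1)[B-:8](F)(F)[CH2:9][CH:3]=[CH2:2]`

Two methyl groups sit on the imine carbon C1, a cyclopropyl group sits on the imine nitrogen N6, and two fluorines sit on the boron B8: `C[C:1](C)=[N+:6](C1CC1)[B-:8](F)(F)[CH2:9][CH:3]=[CH2:2]>>C[C:1](C)([CH2:2][CH:3]=[CH2:9])[N:6](C1CC1)[B:8](F)F`. The step drawn here, read from left to right, is a transfer of the allyl group from boron to the imine carbon within the adduct of an allylborane with an imine, over a ring of six, giving an aminoborane. In the reactant, N6 carries a formal positive charge and a double bond to C1, and its single bond to B8 joins it to a boron with a formal negative charge. The allyl group is attached to B8 through its methylene end C9; C9 is bonded to C3, and C3 is double-bonded to the terminal methylene carbon C2. In the step, C2-C1 forms and C9-B8 breaks. C3-C9 rises to a double bond, while C2-C3 and N6-C1 each drop to a single bond. At the saddle point the ring of reacting atoms is a chair. In the product, C1 is a saturated carbon bearing the two methyl groups, N6 and the new allyl group, now attached through C2 and ending in the double bond C3-C9. N6 and B8 are formally neutral, and B8 is three-coordinate, bonded to N6 and two fluorines. On geometries from B3LYP-D3(BJ)/def2-SVP throughout: electronic energies in the gas phase, with barriers from the reactant at its lowest located minimum. +3.6 kcal/mol: by so much this step's barrier moves from B3LYP-D3(BJ)/def2-SVP, 10.0 kcal/mol, to ωB97M-V/def2-TZVP, 13.6 kcal/mol. In its class the 192 steps computed alike have a median move of +3.8 kcal/mol; between +2.8 kcal/mol and +4.7 kcal/mol fall eight of ten moves: this step lies inside that span. Take what B3LYP-D3(BJ)/def2-SVP gives for the barrier of a next step computed alike, add the class's median, and the result estimates the ωB97M-V/def2-TZVP barrier within an allowance of 1.0 kcal/mol: among the steps counted the allowance covered eight of ten or more. Before anything is added, this step's two barriers stand 3.6 kcal/mol apart; the sum with the median is 13.8 kcal/mol, 0.2 kcal/mol the distance left: within the allowance. This step is one of the 192 steps counted.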